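The bonds to be made and broken in `C[N+:1](C)([CH2:5][CH3:6])[CH-:2][c:4]1ccccc1F>>[CH2:6]=[CH2:5].C[N:1](C)[CH2:2][c:4]1ccccc1F` are H6-C2, which forms, and H6-C6 and C5-N1, which break. As drawn, from left to right, this step is an alpha',beta elimination of a free ammonium ylide over five centres, the ylide carbon taking the beta hydrogen, giving an alkene and a tertiary amine. The reactant `[CH3:6][CH2:5][N+:1](C)(C)[CH-:2][c:4]1ccccc1F` is a neutral molecule with two formal charges on neighbouring atoms: N1 is a quaternary nitrogen with a formal positive charge, and C2, bonded directly to it, bears a formal negative charge. Besides C2, N1 carries two methyl groups and an ethyl group, in which the methylene carbon C5 is bonded to N1 and the methyl carbon C6 holds H6 and two other hydrogens. C2 has one hydrogen of its own and is bonded to C4, a carbon of a benzene ring, and the ring carbon next to C4 bears a fluorine. In the products, C6-C5 rises to a double bond in ethene, `[CH2:6]=[CH2:5]`. The new H6-C2 bond stands in the tertiary amine `C[N:1](C)[CH2:2][c:4]1ccccc1F`, where C2 bears two hydrogens and no formal charge, and N1, now neutral, has three carbon substituents: C2 and the two methyl groups. The two barriers are taken from the reactant at its lowest located minimum; one level serves throughout, B3LYP-D3(BJ)/def2-SVP, for geometries and harmonic frequencies too; free energies are for an ideal gas at 1 atm, 298.15 K; in this class one molecule passes through the saddle point. From electronic to Gibbs free energy a barrier adds three changes: zero-point energy, thermal enthalpy, and entropy times minus the temperature. In free energy the barrier of this step reads 6.5 kcal/mol, in electronic energy 10.2 kcal/mol: they differ by the correction, -3.7 kcal/mol. Counted over 35 of the class's steps, the correction has a median of -2.9 kcal/mol; the middle four fifths reach from -4.2 kcal/mol to -1.5 kcal/mol; the step told here lies inside that range. Taking 2.9 kcal/mol off the electronic barrier of each of these steps gave the one in free energy to within 1.4 kcal/mol in at least four cases in five: the margin to keep. Applied here the rule yields 7.3 kcal/mol, the calculation 6.5 kcal/mol; that leaves 0.8 kcal/mol, which is inside the margin.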